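`N#CC[N:3]=[N+:4]=[N-:9].Fc1cc(F)cc(C[C:5]#[CH:8])c1`

I read the groups before anything else. A cyanomethyl group sits on N3, one end of the azide. N9 is the other end, and N4 stands between them. On the alkyne, C8 is the terminal carbon. C5 carries a methylene joined to a difluorophenyl ring. Here is the step as drawn: `N#CC[N:3]=[N+:4]=[N-:9].Fc1cc(F)cc(C[C:5]#[CH:8])c1>>N#CC[n:3]1[n:4][n:9][cH:8][c:5]1Cc1cc(F)cc(F)c1`. Two bonds must form: N3-C5 and N9-C8. The product carries a five-membered ring. The cyanomethyl and difluorobenzyl groups end up on neighbouring ring atoms.

As drawn, from left to right, this step is a 1,3-dipolar cycloaddition of an azide to an alkyne.

What would the structures alone suggest? The forecaster thought the cyanomethyl group should lower the azide's frontier orbitals a little. It judged that effect small. The forecaster assumed the other partner would behave as a simple alkyl-substituted terminal alkyne. The two substituent arms were expected to come close at the saddle point. That closeness should push the barrier upward. It reasoned that two strong sigma bonds would replace two weaker pi bonds. The forecaster concluded that the step should be strongly downhill.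

Now I need a number. Unless something else is named, barriers are counted from the separated molecules and given in electronic energy, in the gas phase, at ωB97M-V/def2-TZVP//B3LYP-D3(BJ)/def2-SVP. I start with the bare climb, and the calculation gives a barrier that comes to 16.5 kcal/mol above the separated molecules, in electronic energy at ωB97M-V/def2-TZVP//B3LYP-D3(BJ)/def2-SVP in the gas phase. The blind forecast of 26.0 kcal/mol for the barrier in electronic energy above the separated molecules at ωB97M-V/def2-TZVP//B3LYP-D3(BJ)/def2-SVP in the gas phase came out 9.5 kcal/mol too high.

I go through the kinds of energy in turn. Zero-point energy is the vibrational energy that a molecule keeps even in its lowest state. With that term included, I write down a barrier that comes to 17.3 kcal/mol above the separated molecules, in electronic energy with zero-point energy at ωB97M-V/def2-TZVP//B3LYP-D3(BJ)/def2-SVP in the gas phase. Enthalpy is next, and I note a barrier that comes to 16.9 kcal/mol above the separated molecules, in enthalpy at ωB97M-V/def2-TZVP//B3LYP-D3(BJ)/def2-SVP in the gas phase. Then I take free energy, which yields a barrier that comes to 29.2 kcal/mol above the separated molecules, in free energy (harmonic, 1 atm) at ωB97M-V/def2-TZVP//B3LYP-D3(BJ)/def2-SVP in the gas phase. I change the treatment of the low modes and find a barrier that comes to 30.9 kcal/mol above the separated molecules, in free energy (low modes after Grimme, 1 atm) at ωB97M-V/def2-TZVP//B3LYP-D3(BJ)/def2-SVP in the gas phase. The standard state is the remaining choice. For the harmonic treatment I now have a barrier that comes to 27.3 kcal/mol above the separated molecules, in free energy (harmonic, 1 M) at ωB97M-V/def2-TZVP//B3LYP-D3(BJ)/def2-SVP in the gas phase. For the Grimme treatment I have a barrier that comes to 29.0 kcal/mol above the separated molecules, in free energy (low modes after Grimme, 1 M) at ωB97M-V/def2-TZVP//B3LYP-D3(BJ)/def2-SVP in the gas phase.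

Next I change the zero of the count. Starting from the complex, I get a barrier that comes to 23.5 kcal/mol above the complex of the two partners, in electronic energy at ωB97M-V/def2-TZVP//B3LYP-D3(BJ)/def2-SVP in the gas phase. From that same zero, I also note a barrier that comes to 25.3 kcal/mol above the complex of the two partners, in free energy (harmonic, 1 atm) at ωB97M-V/def2-TZVP//B3LYP-D3(BJ)/def2-SVP in the gas phase. I check the gap between the two zeros once more.

Counted from the complex of the two partners the barrier in electronic energy at B3LYP-D3(BJ)/def2-SVP in the gas phase is 8.5 kcal/mol higher than counted from the separated molecules. The depth of the complex is no sharp number here: in a double-zeta basis close partners borrow each other's basis functions, and that lowers both the complex and the transition state by a few kcal/mol against the separated molecules.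

Where does the step lead? The path ends with a reaction energy that comes to -67.8 kcal/mol between the minima at the two ends of the path, in electronic energy at ωB97M-V/def2-TZVP//B3LYP-D3(BJ)/def2-SVP in the gas phase. The smaller basis gives a reaction energy that comes to -67.7 kcal/mol between the minima at the two ends of the path, in electronic energy at B3LYP-D3(BJ)/def2-SVP in the gas phase. The separated molecules give a reaction energy that comes to -76.3 kcal/mol between the separate, relaxed molecules of the two sides, in electronic energy at ωB97M-V/def2-TZVP//B3LYP-D3(BJ)/def2-SVP in the gas phase. The blind forecast of -63.0 kcal/mol for the reaction energy in electronic energy between the separate, relaxed molecules of the two sides at ωB97M-V/def2-TZVP//B3LYP-D3(BJ)/def2-SVP in the gas phase came out 13.3 kcal/mol too high.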